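Which bonds are made and broken in `C[C:9]1(C)[CH:5]=[CH:2][CH:1]=[C:3](c2ccc(Cl)cc2)[S:4]1>>C[C:9](C)=[CH:5]/[CH:2]=[CH:1]\[C:3](c1ccc(Cl)cc1)=[S:4]`, and how far can the calculation on this step guide an estimate for a further step of its class?

S4-C9 breaks; S4-C3 rises to a double bond, C9-C5 rises to a double bond and C2-C1 rises to a double bond, while C5-C2 drops to a single bond and C1-C3 drops to a single bond. As drawn, from left to right, this step is a six-electron ring opening of a 2H-thiopyran, in which the bond from sulfur to the saturated ring carbon breaks, to an open-chain thiocarbonyl compound with a cis middle double bond.

The reactant is a six-membered ring of one sulfur atom and five carbon atoms. In it, S4 has two single bonds, one to C3 and one to C9. C9 is the saturated carbon of that ring: it carries two methyl groups and no hydrogen. C3 carries a para-chlorophenyl group, also with no hydrogen. C5, C2 and C1 each carry one hydrogen. The two double bonds of the ring stand in conjugation through C2-C1.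

The product is an open chain of six atoms in the order S4, C3, C1, C2, C5, C9. Its three double bonds alternate with two single bonds along that chain. S4 is the terminal atom, bonded to C3 alone. At the opposite end, C9 has three neighbours, all of them carbon. The only ring in the product is the para-chlorophenyl ring.

Electronic energies in the gas phase are used throughout; the two levels differ in how the energy is computed, not in the structures: the geometries are those of B3LYP-D3(BJ)/def2-SVP; by reaction energy is meant the difference between the reactant and the product, each at its lowest located minimum. At M06-2X/def2-TZVP this step's reaction energy is 17.7 kcal/mol; at ωB97M-V/def2-TZVP it is 19.0 kcal/mol; that is a shift of +1.3 kcal/mol. In this class, with 290 steps counted, shifts run from +0.8 kcal/mol to +1.7 kcal/mol in eight cases of ten, with a median of +1.4 kcal/mol; this step, one of those counted, lies inside that span. Given a further step of the class, the estimate of the reaction energy at ωB97M-V/def2-TZVP is the value at M06-2X/def2-TZVP plus 1.4 kcal/mol, usually to within 0.6 kcal/mol, as far as that span reaches from the median; that margin is on the change of level alone. On this step: 17.7 kcal/mol plus 1.4 kcal/mol gives 19.1 kcal/mol; at ωB97M-V/def2-TZVP the calculation gives 19.0 kcal/mol, 0.1 kcal/mol away, inside the margin.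

How often such an estimate holds was counted on some computed cases of the class; for further cases it may hold less often.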